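Start with the molecule as drawn, `[H]/N=C/[CH2:2][CH2:7][O:5][C-:1]=[NH2+]`. C1 carries a formal negative charge and sits between O5 and a positively charged nitrogen that bears two hydrogens. O5 is bonded on its other side to the methylene carbon C7, and C7 is bonded to C2. C2 holds the hydrogen H2 and has the imine carbon as its other neighbour. The chain from C1 through O5 and C7 to C2 is a short one, and H2 on C2 closes the circuit back to C1.

The products are `[H]/N=C/[CH:2]=[CH2:7]` and `N[CH:1]=[O:5]`. Reading one side against the other shows what has to happen. H2 leaves its carbon, so H2-C2 breaks, and it ends up on the charged carbon, so C1-H2 forms. The ether link O5-C7 breaks, which splits the molecule into two pieces. C2-C7 rises to a double bond and becomes the vinyl end next to the imine. C1-O5 rises to a double bond and becomes the carbonyl of the amide fragment, while the double bond from C1 to its nitrogen drops to a single bond. At the saddle point the reacting atoms C1, H2, C2, C7 and O5 form a ring of five atoms.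

All structures on this path, the saddle point and the minima on either side of it, were optimised at B3LYP-D3(BJ)/def2-SVP in the gas phase. Every other level is a single-point energy on those same structures.

Two questions are open for a chemist who wants to use such a result. How high is the climb to this five-atom ring? And how much does the answer move when the same structures are handed to another level?

A word on conventions comes before any energy: what follows is electronic energy at B3LYP-D3(BJ)/def2-SVP in the gas phase wherever nothing else is named, with each barrier counted from the minimum at the reactant end of the path. For the fragmentation itself the calculation gives a barrier of 21.1 kcal/mol in electronic energy above the minimum at the reactant end of the path at B3LYP-D3(BJ)/def2-SVP in the gas phase. For the way from the starting minimum to the pair of fragments it gives a reaction energy in electronic energy between the minima at the two ends of the path at B3LYP-D3(BJ)/def2-SVP in the gas phase that comes to -27.1 kcal/mol.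

Now the other levels, beginning with the one closest in name. The calculation gives a barrier of 21.2 kcal/mol in electronic energy above the minimum at the reactant end of the path at B3LYP/def2-SVP//B3LYP-D3(BJ)/def2-SVP in the gas phase. As for the difference, set against B3LYP-D3(BJ)/def2-SVP, B3LYP/def2-SVP//B3LYP-D3(BJ)/def2-SVP moves the barrier, counted from the minimum at the reactant end of the path, by 0.1 kcal/mol, which counts as about the same, both in electronic energy in the gas phase. Its companion number is a reaction energy in electronic energy between the minima at the two ends of the path at B3LYP/def2-SVP//B3LYP-D3(BJ)/def2-SVP in the gas phase that comes to -27.9 kcal/mol.

Next come the two levels with the triple-zeta basis set. Here the calculation gives a barrier of 27.5 kcal/mol in electronic energy above the minimum at the reactant end of the path at M06-2X/def2-TZVP//B3LYP-D3(BJ)/def2-SVP in the gas phase. In the comparison, set against B3LYP-D3(BJ)/def2-SVP, M06-2X/def2-TZVP//B3LYP-D3(BJ)/def2-SVP raises the barrier, counted from the minimum at the reactant end of the path, by 6.4 kcal/mol, both in electronic energy in the gas phase. For the two ends of the path it gives a reaction energy in electronic energy between the minima at the two ends of the path at M06-2X/def2-TZVP//B3LYP-D3(BJ)/def2-SVP in the gas phase that comes to -23.8 kcal/mol.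

For the last level the calculation gives a barrier of 27.0 kcal/mol in electronic energy above the minimum at the reactant end of the path at ωB97M-V/def2-TZVP//B3LYP-D3(BJ)/def2-SVP in the gas phase. Alongside it stands a reaction energy in electronic energy between the minima at the two ends of the path at ωB97M-V/def2-TZVP//B3LYP-D3(BJ)/def2-SVP in the gas phase that comes to -23.5 kcal/mol. In the comparison, set against B3LYP-D3(BJ)/def2-SVP, ωB97M-V/def2-TZVP//B3LYP-D3(BJ)/def2-SVP raises the barrier, counted from the minimum at the reactant end of the path, by 5.9 kcal/mol, both in electronic energy in the gas phase.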